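Take nothing on trust, the arrows included, and start from what is drawn: the first reaction is `C/[C:9](N)=[N:8]/[CH2:2][NH:7]C>>C[C:9](N)([N:8]=[CH2:2])[NH:7]C`, and the second reaction is `[H]/[N:4]=[CH:6]/C(O)C[CH:10]([OH:11])[CH2:14]O>>OC(C[CH:10]=[O:11])[CH:6]([NH2:4])[CH2:14]O`.

Begin with the first reaction and check it atom by atom. What goes in is `C/[C:9](N)=[N:8]/[CH2:2][NH:7]C`, an amidine. C9 carries a methyl group and an amino group and is doubly bonded to N8. N8 is joined to the methylene carbon C2, and C2 carries N7, the nitrogen of a methylamino group. What comes out is `C[C:9](N)([N:8]=[CH2:2])[NH:7]C`. Every atom on the left turns up again on the right, with nothing gained and nothing lost, yet the connections differ: the methylamino group now stands on C9 and has gone from C2.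

Which bonds actually change? Four, and each can be named. N7-C9 forms. C2-N7 breaks. C9-N8 drops to a single bond, and C2-N8 rises to a double bond. N8 stays joined to both of its carbons from start to end; what differs is which of the two links is the double one. The nitrogen that moves keeps its methyl group and its hydrogen, and the amino group on C9 and the methyl group on C9 stay where they are. At the end C9 has four single bonds, to a methyl group, an amino group, N7 and N8, while C2 is a methylene end doubly bonded to N8. An imine stands where the amidine stood. In the transition state the reacting atoms C2, N7, C9 and N8 form a ring of four atoms.

The level is ωB97M-V/def2-TZVP on geometries from B3LYP-D3(BJ)/def2-SVP in the gas phase throughout; each barrier is counted from the minimum at the reactant end of the path. Zero-point and thermal terms come from a frequency calculation at B3LYP-D3(BJ)/def2-SVP, at 298.15 K. From electronic energy to free energy, the first reaction's barrier in kcal/mol reads 67.8 (electronic energy), 65.4 (zero-point energy added), 65.0 (enthalpy), 66.5 (free energy, harmonic, 1 atm), 66.2 (free energy, low modes after Grimme, 1 M).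

The second reaction gets the same check, atom by atom. What goes in is `[H]/[N:4]=[CH:6]/C(O)C[CH:10]([OH:11])[CH2:14]O`, an open chain with an imine at one end. N4 bears a hydrogen and is doubly bonded to C6. C6 is joined to a carbon with a hydroxyl group, a methylene group links that carbon to C10, and C10 carries the hydroxyl oxygen O11, with its hydrogen H11, and the hydroxymethyl carbon C14. What comes out is `OC(C[CH:10]=[O:11])[CH:6]([NH2:4])[CH2:14]O`. Again every atom is accounted for, and again the connections differ.

Here two bonds form and two break, and two further bonds change their order. C14-C6 forms and C10-C14 breaks: the hydroxymethyl group passes from C10 to C6 and keeps its own hydroxyl group. N4-H11 forms and O11-H11 breaks: H11 passes from oxygen to nitrogen. C10-O11 rises to a double bond, and C6-N4 drops to a single bond. At the end C10 is the carbon of an aldehyde, N4 is the nitrogen of an amino group on C6, and the hydroxyl group on the carbon next to C6 stands where it stood. In the transition state the reacting atoms C6, N4, H11, O11, C10 and C14 form a ring of six atoms.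

From electronic energy to free energy, the second reaction's barrier in kcal/mol reads 68.5 (electronic energy), 65.2 (zero-point energy added), 64.8 (enthalpy), 65.7 (free energy, harmonic, 1 atm), 65.7 (free energy, low modes after Grimme, 1 M). From 1 atm to 1 M neither free-energy barrier moves: in each reaction one species becomes one saddle point. Apart from the standard state, the last step moves the first reaction's barrier by about -0.3 and the second's by about -0.1 kcal/mol: the low modes' treatment after Grimme.

Back to the drawings, then, and to what they show side by side. Each opens with a carbon-nitrogen double bond. In the first reaction a carbon-nitrogen double bond is there at the end too, moved along by one atom; in the second reaction a carbon-oxygen double bond stands at the end. The first reaction has carbon and nitrogen as its heavy atoms, whereas the second reaction starts with three hydroxyl groups and ends with two hydroxyl groups, an amino group and an aldehyde. Look for the bonds to hydrogen in the first reaction. They sit on the two methyl groups, the amino group, C2 and N7. In the second reaction they sit on the carbons of the chain, on the three hydroxyl oxygens and on N4. Both reactions move a group from one carbon to another, and a sceptic wants the grounds for setting them next to each other stated: in the second reaction a hydrogen is among the atoms whose bonds form or break, in the first reaction none is; both start from one molecule and end as one; the two are paired because their electronic barriers lie within 5.0 kcal/mol, their heavy atoms within three, they share no molecule and are not of one class.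

In electronic energy and in free energy (low modes after Grimme, 1 M) alike the two barriers lie within 1.0 kcal/mol of each other. Zero-point energy gives +0.9, the step to enthalpy 0.0, the step to free energy +0.6 and the last step -0.3 kcal/mol to the first reaction's barrier less the second's: in sum +1.2 kcal/mol, from -0.7 kcal/mol in electronic energy to +0.5 kcal/mol in free energy (low modes after Grimme, 1 M); a plus raises the first reaction's barrier against the second's. No other step moves the gap as far as zero-point energy does; among pairs of this kind (a hydrogen at the changing bonds in one reaction alone; both from one molecule to one) chosen as this one is, computed alike, in which one step leads at all, it is that step in 74 of every 100. Adding zero-point energy moves the second reaction's barrier by -3.3 and the first reaction's by -2.4 kcal/mol: the second reaction's step is the lower.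

In the second reaction O11-H11 breaks at the hydroxyl group on C10, the carbon next to C14 in the drawn chain. The drawings show eleven bonds to hydrogen at the start of the first reaction and eleven at the start of the second. Above 2,500 cm-1 the first reaction has eleven modes in the reactant and eleven at the saddle point, the second eleven and ten; in both the first count equals the number of bonds to hydrogen atoms; O11-H11, the one bond to hydrogen that breaks in the second reaction, stands beside one such mode that is missing at its saddle point; the first reaction has no bond to hydrogen that breaks and keeps every such mode. Of the two zero-point steps the modes above 2,500 cm-1 give -0.1 in the first reaction and -4.8 kcal/mol in the second, the lower in the second reaction; all other modes together give -2.3 in the first and +1.5 kcal/mol in the second. As in 79 of 100 pairs of this kind, the reaction with a hydrogen among the atoms whose bonds form or break has the lower zero-point step; this share is counted over all pairs of the kind, and asks only which zero-point step is the lower. The modes above 2,500 cm-1 are the stretches of the bonds to hydrogen; in the second reaction the hydrogen whose bond breaks has no such stretch at the saddle point, and that stretch's zero-point energy comes off the barrier; all other modes together close again 3.8 kcal/mol of the gap of 4.7 kcal/mol that the modes above 2,500 cm-1 put between the two zero-point steps.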